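The forecaster could see the two drawn structures, the bonds that change, the level and the medium; it saw no number of the calculation. The reactant is `CC(C)(N)CCN=O`, with labels `C[C:9](CC[N:7]=[O:4])([NH2:1])[CH3:3]`. The carbon C9 carries two methyl groups, one of them C3, the amino nitrogen N1 with its hydrogen H1, and a chain of two methylene groups that runs to the nitroso nitrogen N7, itself doubly bonded to O4. The product is `[H]/N=C(\C)CCN(C)O`, with labels `[H]/[N:1]=[C:9](\C)CC[N:7]([OH:4])[CH3:3]`. Set side by side, the two drawings show four bonds made or unmade. C9-C3 breaks and C3-N7 forms, so that the methyl group stands on N7 in the product. N1-H1 breaks and O4-H1 forms, so that the hydrogen stands on oxygen in the product. C9-N1 rises to a double bond, and N7-O4 drops to a single bond. The reacting atoms C9, C3, N7, O4, H1 and N1 form a ring of six atoms at the saddle point.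

The forecaster reasoned that the carbon-carbon bond would be the hard part of this step. It thought that a methyl group migrates poorly, since it has no lone pair and no pi system with which it could bridge two centres. The migrating carbon should therefore hang between its old and its new partner on two partial bonds, and the forming bond to nitrogen was expected to be long at the saddle point. The forecaster judged that the developing imine and the nitroso nitrogen would help somewhat, but that an alkyl shift through space should nonetheless be costly. The forecaster assumed that the hydrogen transfer would ride along with the carbon shift, since it thought both to be coupled to the making of the imine and of the hydroxylamine. The bond from nitrogen to hydrogen should then be clearly stretched at the saddle point. From these two parts the forecaster concluded that the transition state would be central.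

What does the geometry of the saddle point look like? The calculation gives lengths of 2.10 Å for C3-N7 and 1.64 Å for O4-H1 and 2.39 Å for C9-C3 and 1.06 Å for N1-H1 at the transition state. A length alone leaves open what share of its change a bond has made, and for that a convention is needed: by bond order is meant the Wiberg bond order in the IAO basis, by charge the IAO charge, at B3LYP-D3(BJ)/def2-SVP on the data set's geometries. For the methyl group the calculation gives C9-C3 with a bond order of 0.30 at the transition state and C3-N7 with a bond order of 0.48. On the shares of these two: C9-C3 has made 69% of its change in bond order, and C3-N7 has made 47% of its change in bond order. For the hydrogen the calculation gives N1-H1 with a bond order of 0.74 and O4-H1 with a bond order of 0.15. On the shares of this pair: N1-H1 has made 21% of its change in bond order, and O4-H1 has made 19% of its change in bond order. Over all four, on average the four forming and breaking bonds stand at 39% of their change in bond order. The two bonds that change only in order appear in the calculation as C9-N1 with a bond order of 1.41 and N7-O4 with a bond order of 1.45. The migrating carbon bears a charge of -0.48 e on C3, and the carbon beside it a charge of 0.21 e on C9.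

How high does this saddle point stand? A convention comes before the answer: unless something else is named, an energy here is an electronic energy at B3LYP-D3/TZVP in the gas phase, and a barrier is counted from the reactant as the data set optimised it on its own. Bond orders and charges are ours, at B3LYP-D3(BJ)/def2-SVP on the geometries of the RGD1 data set; the energies are that set's own, at B3LYP-D3/TZVP; the set assigned the saddle point to this reaction with a trained classifier, and it reports no path followed from it at a DFT level. The calculation gives a barrier of 63.9 kcal/mol in electronic energy at B3LYP-D3/TZVP in the gas phase (above the reactant as the data set optimised it on its own). Between the two sides it gives a reaction energy of -7.0 kcal/mol in electronic energy at B3LYP-D3/TZVP in the gas phase (between the molecules of the two sides, each as the data set optimised it on its own). For the back reaction it gives a 70.9 kcal/mol reverse barrier in electronic energy at B3LYP-D3/TZVP in the gas phase (above the product as the data set optimised it on its own).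

The verdicts come item by item. On the barrier: the blind forecast of 58.0 kcal/mol for the barrier in electronic energy at B3LYP-D3/TZVP in the gas phase (above the reactant as the data set optimised it on its own) lies 5.9 kcal/mol under the calculated value. On the new bond of the methyl group: the blind forecast of 2.12 Å for C3-N7 at the transition state is 0.02 Å longer than the calculated value and counts as a hit. On the bond from nitrogen to hydrogen: the forecast of 1.25 Å for N1-H1 is 0.19 Å longer than the calculated value. On the position of the saddle point: the blind forecast that the transition state would be central does not hold: the transition state is early.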